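Name the bonds that have to be made and the bonds that have to be broken, by their atom labels, starting from this drawing: `COc1ccc(-c2ccc[c:1]([N:5]=[N+:9]=[N-:3])[n:6]2)cc1>>COc1ccc(-c2ccc[c:1]3[n:5][n:9][n:3][n:6]23)cc1`. As drawn, from left to right, this step is an azide-tetrazole ring closure.

What do you have on the left? You have a pyridine ring with N6 as its ring nitrogen. C1 is a ring carbon next to N6, and it carries the azide chain, which runs N5, N9, N3. As drawn, N5 is doubly bonded to N9, and N9 is doubly bonded to N3. N9 has a formal plus charge and N3 a formal minus charge. The other ring carbon next to N6 carries a phenyl ring, and that phenyl ring has a methoxy group in the para position.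

Which bond has to be made? N6-N3 forms: the ring nitrogen bonds to the end nitrogen of the chain. And which bond has to be broken? Go through the chain and the ring, and you find none: every atom keeps the neighbours it had. Some bonds change their character instead. C1-N5, drawn as a single bond on the left, gains double-bond character. N5-N9 and N9-N3, drawn as double bonds on the left, are aromatic ring bonds on the right, where the Kekulé form has N5-N9 single and N9-N3 still double.

What is new on the right? A five-membered ring of C1, N5, N9, N3 and N6 shares C1 and N6 with the six-membered ring, the formal charges are gone as drawn, and N6 now bears N3 as its third neighbour.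

Geometries from B3LYP-D3(BJ)/def2-SVP; on them electronic energies in the gas phase, barriers from the reactant at its lowest located minimum. Between B3LYP-D3(BJ)/def2-SVP and B3LYP-D3(BJ)/def2-TZVP this step's barrier moves by -0.6 kcal/mol: from 20.3 kcal/mol to 19.7 kcal/mol. In its class, 355 steps computed alike, the same change comes to -0.1 kcal/mol in the median and to between -0.5 kcal/mol and +0.7 kcal/mol in eight of ten: this step lies under the lower end of that span. The class's median move, -0.1 kcal/mol, is small: what counts on a next step of this class computed alike is the allowance: the barrier at B3LYP-D3(BJ)/def2-SVP with the median added came within 0.8 kcal/mol of the barrier at B3LYP-D3(BJ)/def2-TZVP in eight of ten or more of these steps. For this step too the sum came within the allowance: 20.2 kcal/mol, 0.5 kcal/mol from its barrier at B3LYP-D3(BJ)/def2-TZVP.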